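I start where the forecaster started, with the step as drawn: `C[C:6](/[CH:1]=[N:4]/c1ccc(C(F)(F)F)cc1)=[N+:2]=[N-:8]>>C[c:6]1[cH:1][n:4](-c2ccc(C(F)(F)F)cc2)[n:8][n:2]1`.

As drawn, from left to right, this step is a ring closure of an alpha-diazoimine to a 1,2,3-triazole.

The forecaster reasoned that the driving force would be large. A delocalized diazo dipole should give way to a triazole ring.

I stop there and read the atoms myself. C6 carries the methyl group and the diazo group. N2 is the inner diazo nitrogen and N8 the terminal one. C1 joins C6 to the imine nitrogen N4. N4 carries the aryl ring, with the trifluoromethyl group at its para position. One bond forms: N4-N8. Nothing is drawn as breaking. The product holds a five-membered ring. The aryl ring stays on N4 in the product. The methyl group stays on C6. C1 keeps its hydrogen. I will also watch C1-C6, N4-C1 and N2-N8.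

Back to the forecast. The forecaster judged the step strongly exothermic. It reasoned that a soft, delocalized change in bonding should go with an early transition state. The forecaster argued that the methyl group would be essentially neutral for the barrier. The forecaster thought the trifluoromethyl group would pull density from N4. That pull should add a little to the barrier. The forecaster expected a low barrier all the same. The forecaster expected N4-N8 to be still long at the transition state. The long distance and the driving force should both mark the transition state as early.

Now the calculation, one question at a time. How long is the new bond in the ring? The path ends with N4-N8 measuring 1.35 Å at the product end of the path. How long is it at the transition state? The optimised structure has N4-N8 measuring 2.28 Å at the transition state. The forecast of 2.10 Å for N4-N8 came out 0.18 Å too short.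

Next question: how high is the climb? Barriers are counted from the minimum at the reactant end of the path; unless something else is named they are given in electronic energy, in the gas phase, at B3LYP-D3(BJ)/def2-TZVP//B3LYP-D3(BJ)/def2-SVP. I check the solvent models before anything else. Acetonitrile comes up for the first model. Going from the gas phase to the SMD (solvation model based on density) continuum model of acetonitrile at B3LYP-D3(BJ)/def2-SVP, in electronic energy, moves the barrier, counted from the minimum at the reactant end of the path, by 0.2 kcal/mol, which counts as about the same. Toluene gets the same test. Going from the gas phase to the SMD (solvation model based on density) continuum model of toluene at B3LYP-D3(BJ)/def2-SVP, in electronic energy, moves the barrier, counted from the minimum at the reactant end of the path, by 0.2 kcal/mol, which counts as about the same. Now the other continuum model, for each solvent in turn. Going from the gas phase to a conductor-like polarizable continuum model of acetonitrile at B3LYP-D3(BJ)/def2-SVP, in electronic energy, moves the barrier, counted from the minimum at the reactant end of the path, by 0.8 kcal/mol, which counts as about the same. Going from the gas phase to a conductor-like polarizable continuum model of toluene at B3LYP-D3(BJ)/def2-SVP, in electronic energy, moves the barrier, counted from the minimum at the reactant end of the path, by 0.5 kcal/mol, which counts as about the same. I commit to the gas phase and turn to the choice of method. On the geometries optimised at B3LYP-D3(BJ)/def2-SVP, the saddle point's and those of the minima on both sides, the barrier in electronic energy above the minimum at the reactant end of the path in the gas phase comes to 6.9 kcal/mol at B3LYP-D3(BJ)/def2-SVP, 11.3 kcal/mol at M06-2X/def2-TZVP, 7.1 kcal/mol at PBE0-D3(BJ)/def2-SVP, 9.2 kcal/mol at ωB97X-D/6-311+G(d,p) and 8.1 kcal/mol at B3LYP-D3(BJ)/def2-TZVP. The blind forecast of 13.0 kcal/mol for the barrier in electronic energy above the minimum at the reactant end of the path at B3LYP-D3(BJ)/def2-TZVP//B3LYP-D3(BJ)/def2-SVP in the gas phase came out 4.9 kcal/mol too high.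

What separates the two ends of the path? The step carries a -17.4 kcal/mol reaction energy in electronic energy between the minima at the two ends of the path at B3LYP-D3(BJ)/def2-TZVP//B3LYP-D3(BJ)/def2-SVP in the gas phase.

One question remains: how far have the bonds come at the saddle point? By bond order is meant the Wiberg bond order in the IAO basis, by charge the IAO charge, at B3LYP-D3(BJ)/def2-SVP. The new bond carries an N4-N8 bond order of 0.30 at the transition state. Beside it stand a C1-C6 bond order of 1.24, an N4-C1 bond order of 1.62 and an N2-N8 bond order of 2.23. N4-N8 has made 20% of its change in bond order. The blind forecast that the transition state would be early holds: this is an early transition state. On the same geometries the more reliable ωB97M-V/def2-TZVP gives this step a reaction energy of -24.7 kcal/mol.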